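What are the two sides of this step, which bonds are lost and which change, and where does the step stand in its class? In `Brc1ccc([C:7]2=[CH:9][CH2:3][N:1]=[N:6][CH2:5]2)cc1>>Brc1ccc([C:7]([CH:9]=[CH2:3])=[CH2:5])cc1.[N:1]#[N:6]`, a para-bromophenyl group sits on C7, which carries no hydrogen and is bonded to both C5 and C9; C5 and C3, the two carbons that hold the nitrogens, are methylene carbons, and C9 carries one hydrogen. The step drawn here, read from left to right, is a retro-Diels-Alder loss of dinitrogen from a 3,6-dihydropyridazine to a diene.

The left side is a single molecule with a six-membered ring of four carbons and two nitrogens. Its carbon-carbon double bond joins C7 and C9, and its nitrogen-nitrogen double bond joins N1 and N6. The right side holds two molecules: dinitrogen, `[N:1]#[N:6]`, and the open-chain diene `[CH2:3]=[CH:9][C:7](=[CH2:5])c1ccc(Br)cc1`, whose four carbons run C5, C7, C9, C3. Two bonds break: C3-N1 is lost, and C5-N6 is lost. No new bond joins two atoms that are unbonded on the left. C3-C9 rises to a double bond, C7-C5 rises to a double bond, and C9-C7 drops to a single bond. N6-N1 rises to a triple bond.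

Reaction energies are differences between the separate, relaxed molecules of the two sides; both levels are run on one set of geometries, from B3LYP-D3(BJ)/def2-SVP; the energies are electronic, in the gas phase. At B3LYP-D3(BJ)/def2-SVP this step's reaction energy is -29.7 kcal/mol; at B3LYP-D3(BJ)/def2-TZVP it is -35.9 kcal/mol, a shift of -6.2 kcal/mol. For this class (345 counted steps), the shift has a median of -6.1 kcal/mol, eight of ten from -6.6 kcal/mol to -5.5 kcal/mol; among those counted, this step lies inside that span. For a further step in this class, take 6.1 kcal/mol off the value at B3LYP-D3(BJ)/def2-SVP, and the result estimates that step's reaction energy at B3LYP-D3(BJ)/def2-TZVP, allowing 0.6 kcal/mol, as far as that span reaches from the median; the margin is on the shift between the two levels alone, not on how accurate either level is. On this step: -29.7 kcal/mol less 6.1 kcal/mol gives -35.8 kcal/mol; the value computed at B3LYP-D3(BJ)/def2-TZVP is -35.9 kcal/mol, a gap of 0.1 kcal/mol, inside the margin.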